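Student: When the ring nitrogen of this azine meets the chloro ester, where along the way does the transition state lie, and how high does it stand?

Tutor: Let us go slowly and start with the drawing, where the labels mark the atoms that react: `Cc1ccc[n:6]c1.COC(=O)[CH2:4][Cl:5]>>COC(=O)[CH2:4][n+:6]1cccc(C)c1.[Cl-:5]`. N6 is the nitrogen of a six-membered ring. It carries no substituent of its own. Both of its ring neighbours are carbons bearing hydrogen, and the methyl group stands one carbon further round on one side. Now turn to the other partner. C4 is a methylene carbon with two neighbours besides its hydrogens: Cl5 on one side, and on the other the carbonyl carbon of the ester group.

Next, compare the two sides of the arrow. On the right, C4 is joined to N6, which carries a formal positive charge, and Cl5 stands alone with a negative charge. N6-C4 forms and C4-Cl5 breaks. The ring keeps its six atoms, and the methyl group and the ester group stay as drawn.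

As drawn, from left to right, this step is a Menshutkin-type alkylation of an azine at nitrogen by an alkyl halide.

Two points of bookkeeping will help us walk along the path. Energies are given in electronic energy at B3LYP-D3(BJ)/ma-def2-SVP (with p functions on hydrogen) in a conductor-like polarizable continuum model of acetonitrile, unless something else is named, and a barrier is counted from the complex of the two partners; the geometries were optimised in that medium too. The bond orders are of Wiberg's kind, in the IAO basis and the charges are IAO charges.

The path runs in one stage. Keep your eye on the three atoms N6, C4 and Cl5 from here on. In the calculation, 2% into the stretch of the path in which the bonds change, the electronic energy at B3LYP-D3(BJ)/ma-def2-SVP (with p functions on hydrogen) in a conductor-like polarizable continuum model of acetonitrile stands at 3.9 kcal/mol above the complex of the two partners; N6-C4 is 2.50 Å long (bond order 0.06), C4-Cl5 is 1.88 Å long (0.88).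

Now to your question. Where does the transition state lie? The transition state comes at 40% of the stretch of the path in which the bonds change. And how far along is that, judged by the bonds? Judged by how far the bond changes have come, the transition state is early. How high does it stand, then? The calculation gives a barrier of 11.3 kcal/mol in electronic energy above the complex of the two partners at B3LYP-D3(BJ)/ma-def2-SVP (with p functions on hydrogen) in a conductor-like polarizable continuum model of acetonitrile. Beside it stands a barrier of 18.6 kcal/mol in electronic energy above the complex of the two partners at ωB97M-V/def2-TZVP//B3LYP-D3(BJ)/ma-def2-SVP (with p functions on hydrogen) in a conductor-like polarizable continuum model of acetonitrile.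

Now look again at C4, with N6 on one side of it and Cl5 on the other. Here, 48% into the stretch of the path in which the bonds change, the electronic energy at B3LYP-D3(BJ)/ma-def2-SVP (with p functions on hydrogen) in a conductor-like polarizable continuum model of acetonitrile stands at 10.7 kcal/mol above the complex of the two partners; N6-C4 is 2.06 Å long (bond order 0.41), C4-Cl5 is 2.33 Å long (0.40).

At 48% of that stretch the path is not yet at its end: the energy there lies 35.6 kcal/mol above the minimum at the product end of the path. The step as a whole comes with a reaction energy of -24.9 kcal/mol in electronic energy between the minima at the two ends of the path at B3LYP-D3(BJ)/ma-def2-SVP (with p functions on hydrogen) in a conductor-like polarizable continuum model of acetonitrile. B3LYP-D3(BJ)/ma-def2-SVP puts this step's reaction energy too low: on the same geometries ωB97M-V/def2-TZVP gives -16.9 kcal/mol.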